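In `COc1cccc[c:1]1[O:8]/[C:7](C)=[N:4]/C>>COc1cccc[c:1]1[N:4](C)[C:7](C)=[O:8]` a methoxy group stands on the ring carbon next to C1, the aromatic carbon that bears O8 on the left; the ring neighbour on the other side of C1 carries hydrogen. The step drawn here, read from left to right, is a Chapman rearrangement.

The reactant is an imidate with an aryl group on oxygen: O8 links the ring at C1 to C7, and C7 bears a methyl group and a double bond to N4, which carries a methyl group of its own. The product is a tertiary amide, an acetamide whose nitrogen N4 holds the aryl ring at C1 and whose C7 now ends in the carbonyl oxygen O8. Reactant and product are isomers, and neither carries a formal charge. One bond is new on the product side, C1-N4, and one is gone, C1-O8. In the same step O8-C7 rises to a double bond and C7-N4 drops to a single bond. O8, C7 and N4 make up a chain of three atoms. C1 is bonded to one end of that chain in the reactant and to the other end in the product.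

The class is one in which one molecule becomes another; the geometries, the harmonic frequencies and the energies all come from one level, B3LYP-D3(BJ)/def2-SVP in the gas phase; a reaction energy here is the product side's energy less the reactant side's, taken between the reactant and the product, each at its lowest located minimum. This step's reaction energy: -23.0 kcal/mol in electronic energy, -22.3 kcal/mol with zero-point energy; the correction is +0.7 kcal/mol. Every vibration keeps some energy even at absolute zero, its zero-point energy; the number of molecules stays the same, so no free motion is traded for vibration: the correction comes from vibrations that have grown stiffer or softer. Taking every class together, over 14,077 computed steps in which one molecule becomes another, none larger than 26 non-hydrogen atoms, the corrections centre on a median of 0.0 kcal/mol, with four in five between -0.9 kcal/mol and +1.8 kcal/mol; for any such step of a class not counted here the electronic reaction energy stands as the estimate; margin 1.8 kcal/mol. In this class by itself 151 steps are counted: a median correction of +0.6 kcal/mol, with four in five from +0.3 kcal/mol to +0.8 kcal/mol; the step told here stands inside that range. With the class known, add 0.6 kcal/mol to a further step's electronic reaction energy to get the one with zero-point energy, with a margin of 0.3 kcal/mol, that range's farthest reach from its median; a margin here is on the correction alone, not on the reaction energy's own accuracy. Here the rule by the count of molecules leaves -23.0 kcal/mol as it stands, and the calculation gives -22.3 kcal/mol: a gap of 0.7 kcal/mol, inside that rule's margin of 1.8 kcal/mol. With the class known, -23.0 kcal/mol plus 0.6 kcal/mol comes to -22.4 kcal/mol, which leaves 0.1 kcal/mol to the computed -22.3 kcal/mol, inside the class's margin of 0.3 kcal/mol; on this step the class's rule is the closer of the two.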